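`C[S@:6](=[O:5])[CH2:9][CH2:2]c1ccc(Br)cc1>>C[S:6][OH:5].Brc1ccc([CH:2]=[CH2:9])cc1`

`COC(OC)[CH2:2][CH2:9][S@:6](C)=[O:5]>>COC(OC)[CH:2]=[CH2:9].C[S:6][OH:5]`

As drawn, from left to right, either reaction is a sulfoxide syn elimination.

The single change between the two structures is the group on C2. In the 4-bromophenyl member this group is a benzene ring with a bromine atom opposite the ring carbon bonded to C2; in the dimethoxymethyl member it is one carbon bearing a hydrogen and two methoxy groups. The rest of the reactant is common to both members. Each reactant is a methyl sulfoxide: S6 carries a methyl group, the oxygen O5 and the methylene carbon C9, and C9 is bonded to C2, which bears H2. In both reactions the H2-O5 bond forms, the H2-C2 bond breaks and the C9-S6 bond breaks, and C2-C9 rises to a double bond. The varied group thus stands directly on a reacting atom, C2, and its own bond to C2 is neither made nor broken. Each reaction gives two products. One is the same for both members: a small molecule in which S6 holds the methyl group and a single bond to O5, and O5 carries the former H2. The other is an alkene with a methylene end at C9 and the varied group on C2.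

Which barrier is the lower is said only for gaps over 1.0 kcal/mol; the kind of energy and the level stay the same throughout: electronic energy, at B3LYP-D3(BJ)/def2-SVP; for either member a barrier is the height above the reactant at its lowest located minimum; the geometries come from the gas phase for both media.

The 4-bromophenyl member's barrier stands at 23.6 kcal/mol and the dimethoxymethyl member's at 22.4 kcal/mol in the gas phase: the two lie 1.2 kcal/mol apart, and the dimethoxymethyl member has the lower barrier.

In a conductor-like polarizable continuum model of acetonitrile one finds a barrier of 25.4 kcal/mol for the 4-bromophenyl member and of 25.3 kcal/mol for the dimethoxymethyl member; with 0.1 kcal/mol between the two, the barriers are too close to call.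

From the gas phase to the conductor-like model of acetonitrile the 4-bromophenyl member's barrier moves by +1.8 kcal/mol and the dimethoxymethyl member's by +2.9 kcal/mol; the gap, the dimethoxymethyl member's barrier less the 4-bromophenyl member's, goes from -1.2 kcal/mol to -0.1 kcal/mol: a move of 1.1 kcal/mol.

Across 74 counted pairs of 69 reactions in this class, 1.8 kcal/mol is the median size of a barrier's move and 0.5 kcal/mol that of a gap's; eight of ten gaps move by 1.5 kcal/mol or less; 59 of the pairs have a gap that is called in the gas phase: in the conductor-like model of acetonitrile the order is kept in 53 of these, turned round in 2 and too close to call in 4; this pair is one of those counted.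

With a further pair of the class in view, the gap in the conductor-like model of acetonitrile is estimated as the gap in the gas phase, plus or minus 1.5 kcal/mol in eight cases of ten; a barrier by itself moves by 1.8 kcal/mol in the median, at least twice as far as a gap (0.5 kcal/mol); what is counted is how the change of medium carries through a pair, not the error of the continuum model.

The gap of this pair moves by 1.1 kcal/mol, which lies within the 1.5 kcal/mol of eight in ten; the order of the two is called in the gas phase and too close to call in the conductor-like model of acetonitrile.

How often such an estimate holds was counted on some computed cases of the class; for further cases it may hold less often.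

Outside that comparison, on the same geometries, the more reliable ωB97M-V/def2-TZVP gives gas-phase barriers of 34.5 kcal/mol for the 4-bromophenyl member and 34.5 kcal/mol for the dimethoxymethyl member. By those values the two barriers are too close to rank. In acetonitrile, by the same solvent shifts as above, they become 36.3 kcal/mol for the 4-bromophenyl member and 37.4 kcal/mol for the dimethoxymethyl member, so there the 4-bromophenyl member has the lower barrier.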